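`c12nc(NC(=O)c3c[n:7][n:9](-[c:6]4[c:4]([F:5])cc(F)c[cH:2]4)[c:3]3[CH3:1])ccc2cccc1`

A pyrazole ring sits at the centre of this molecule. Its N9 is bonded to C6 of a difluorophenyl ring, and its carbon beside C3 carries an amide whose nitrogen is bonded to a quinoline at the carbon next to the quinoline ring nitrogen. The structure reads `c12nc(NC(=O)c3c[n:7][n:9](-[c:6]4[c:4]([F:5])cc(F)c[cH:2]4)[c:3]3[CH3:1])ccc2cccc1`. The moving part is the N9-C6 bond. What happens here is a turn around the bond linking two aromatic rings, through the flat form. Around N9-C6, C4 bears a fluorine, C2 bears a hydrogen, C3 bears a methyl group and N7 is bare. The energies and structures are those of OrbMol v2, which is a neural network potential. At the transition state C3 faces C2 and N7 faces C4. A second flat form, C3 beside C4, was left out.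

The forecaster reasoned from the drawing alone. It judged this flat form the milder of the possible passages, as the methyl on C3 met H2 and not fluorine. Penalties remained all the same: the methyl hydrogens pressed against H2, though the wide exterior angles of the pyrazole ring eased that contact, and the lone pair on N7 faced the electron-rich F5 with no hydrogen-bond-like relief. Overlap between the rings was thought to recover only a little of this cost in the flat form. Both contacts pushed the same way, and the forecaster therefore took the start to be strongly twisted, though short of perpendicular, as some overlap stayed worthwhile. The amide beside the methyl was allowed a slight buttressing effect and the remote quinoline almost none. On these grounds it settled on a modest barrier.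

The calculation gave the following, with the geometry first. The potential stands in for ωB97M-V/def2-TZVPD. At the saddle point the angle between the two ring planes comes to 1°; it is about 75° at the start and about 75° at the end. For the twist at the start the forecast was 60°, about 15° too narrow. At the saddle point the torsion angle C3-N9-C6-C4 comes to 179°. At the saddle point, where C3 meets C2, H1···H2 is down to 2.01 Å. Where N7 passes C4, the nearest approach is N7···F5 at 2.54 Å. N9-C6 reads 1.43 Å at the saddle, against 1.42 Å at the start and 1.42 Å at the end. The angle N9-C6-C4 passes from 120° through 122° at the saddle to 120°.

The energies come next. Gas-phase electronic energy is meant, counted from the starting form, unless noted. The passage carries a barrier of 9.0 kcal/mol in electronic energy. The barrier is that of one starting conformer. On the barrier in electronic energy the forecaster gave 4.0 kcal/mol, which is 5.0 kcal/mol too low. The same path costs a barrier of 11.2 kcal/mol in free energy at 298 K, low modes treated after Grimme. The end minus the start comes to 0.0 kcal/mol in electronic energy, and the two count as level. In free energy at 298 K the end lies at 0.1 kcal/mol against the start.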